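How far along its path does the saddle point of this ring opening lie, and does this step go with others of its class?

Start with the groups on the reacting atoms, as the drawing has them: `c1cncc([C:5]2=[CH:8][CH2:4][CH2:9]2)c1>>c1cncc([C:5]([CH:8]=[CH2:4])=[CH2:9])c1`. On the left, C5 carries a pyridine ring, joined through the ring carbon meta to the nitrogen. C8, the partner of C5 in the double bond, carries one hydrogen. C4 and C9 are methylene carbons, each with two hydrogens and with no other group. The pyridine ring is therefore the one substituent on these four carbons, and it sits on C5, directly bonded to both C8 and C9. Going round the drawn ring of the reactant, we meet C5, C8, C4 and C9, four carbons with one double bond, C5-C8.

As drawn, from left to right, this step is an electrocyclic ring opening of a cyclobutene.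

Now let us walk round that ring, one bond at a time. C9-C4 is the single bond opposite the double bond, and it breaks. C9-C5 rises to a double bond. C8-C4 rises to a double bond. C5-C8 drops to a single bond. That makes one bond broken and three bonds changing their order, and no new bond joins two atoms that were apart in the reactant.

Next, read the right-hand side. The four carbons now form an open chain, running C9, C5, C8, C4, with a double bond at each end and a single bond in the middle: a diene. C9 and C4, once neighbours in the ring, are now the two methylene ends of that chain. The pyridine ring stays on C5, which has become an inner carbon of the diene, and C8, the other inner carbon, keeps its one hydrogen. Each hydrogen stays on the carbon that held it in the reactant, and the bonds of the pyridine ring stand on neither list of changes. One molecule goes in and one molecule comes out, with the same atoms on both sides.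

Among the four changing bonds, the one to watch along the path is the breaking bond, C9-C4.

At B3LYP-D3(BJ)/def2-SVP in the gas phase: electronic energies, counted from the minimum at the reactant end of the path; a bond's progress is the share made of its change in Wiberg bond order between the path's two ends. 35.3 kcal/mol is the barrier, -4.4 kcal/mol the reaction energy. At the saddle point C9-C4 measures 2.15 Å (bond order 0.61). There the breaking bond has come 42% of its way; in its class, 210 steps computed alike, the median is 45% and eight of ten lie between 41% and 49%: this step lies at the lower edge of that span, within a point of its end. Up to a reaction energy of -9.5 kcal/mol, their median, these steps make up the more downhill half, with saddle points at a median of 46%; the other half at 43%: 3 points apart, the more downhill half the further along, but step by step no tie bears it out (a correlation of +0.08 between reaction energy and progress): in this class the two halves do not part clearly; this step is of the less downhill half. Beside two other classes computed alike, from the most downhill on, each with its median reaction energy and the median of how far the bonds have come at its saddle points: an allylboration of an aldehyde, 67 steps: -36.4 kcal/mol, 38%; a transfer of two hydrogens from formic acid to an imine, drawn as one step, 37 steps: -17.3 kcal/mol, 50%; this step's class, 210 steps: -9.5 kcal/mol, 45%. Eight of ten or more of the steps of this step's class keep within 4 points of its median; allow for as much on a next step of the class.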